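`CCC(=O)[C:1]1=[CH:6][CH:7]=[CH:5][C@H:9]1[SiH3:2]>>CCC(=O)[C@:1]1([SiH3:2])[CH:6]=[CH:7][CH:5]=[CH:9]1`

`CO[C:1]1=[CH:6][CH:7]=[CH:5][C@@H:9]1[SiH3:2]>>CO[C@@:1]1([SiH3:2])[CH:6]=[CH:7][CH:5]=[CH:9]1`

Read from left to right, both reactions drawn here are of one class: each is a [1,5]-sigmatropic shift of a silyl group around a cyclopentadiene ring.

Both reactions share the same five-membered carbon ring, C1, C6, C7, C5 and C9, and the same silyl group, with its silicon labelled Si2. Each starting molecule is a cyclopentadiene with double bonds between C1 and C6 and between C7 and C5. C9 is the one saturated ring carbon, and it carries a hydrogen and the silyl group. In the propanoyl member and the methoxy member alike, one bond forms and one breaks: Si2-C1 forms and Si2-C9 breaks. The silicon ends up on the ring neighbour of C9. In the ring, C1-C6 drops to a single bond, C6-C7 rises to a double bond, C7-C5 drops to a single bond, and C9-C5 rises to a double bond. The one group that is changed sits on C1, the atom that gains the bond to silicon. In the propanoyl member, C1 carries a ketone carbonyl with an ethyl chain on it; in the methoxy member, it carries an oxygen with a methyl on it. Each product is again a cyclopentadiene, with C1 as the saturated ring carbon, holding both the silyl group and the propanoyl or methoxy group.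

Both members' barriers are counted from the reactant at its lowest located minimum; every barrier below is computed at B3LYP-D3(BJ)/def2-SVP in the gas phase; each structure is optimised at B3LYP-D3(BJ)/def2-SVP, and the harmonic frequencies are computed on it at the same level; which barrier is the lower is said only for gaps over 1.0 kcal/mol; for the free energies every molecule counts as an ideal gas at 1 atm and 298.15 K.

The barriers in electronic energy are 16.8 kcal/mol for the propanoyl member and 20.9 kcal/mol for the methoxy member: the propanoyl member has the lower one, by 4.1 kcal/mol.

For the propanoyl member the barrier in free energy is 17.5 kcal/mol, for the methoxy member it is 21.2 kcal/mol; between the two lies a gap of 3.7 kcal/mol, the propanoyl member being the lower.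

Between electronic energy and free energy the two barriers move by +0.7 kcal/mol (the propanoyl member) and +0.3 kcal/mol (the methoxy member); taken as the methoxy member's barrier less the propanoyl member's, the gap is +4.1 kcal/mol in electronic energy and +3.7 kcal/mol in free energy, a move of 0.4 kcal/mol.

For the 132 pairs counted in this class, which 107 reactions make up, the sizes of the moves have these medians: 0.5 kcal/mol for a barrier, 0.3 kcal/mol for a gap; for eight of ten gaps the move is 0.6 kcal/mol or less; counted over the 98 pairs whose gap is called in electronic energy: the same order in free energy in 93, the other order in none, too close to call in 5; this pair is among those counted.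

For a further pair of this class, the gap in free energy is usually found within 0.6 kcal/mol of the gap in electronic energy; a barrier by itself moves by 0.5 kcal/mol in the median, more than a gap (0.3 kcal/mol) but less than twice as far; these numbers are on the change of the kind of energy alone, not on how true the harmonic treatment is.

Here the gap moves by 0.4 kcal/mol and so lies within the 0.6 kcal/mol that eight of ten keep; the pair's order holds: the propanoyl member has the lower barrier in electronic energy and in free energy.

How often such an estimate holds was counted on some computed cases of the class; for further cases it may hold less often.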